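The bonds at issue in this step are named by the atom labels of the reaction as drawn: `C[Si](C)(C)[N:1]=[N+:5]=[N-:9].N#C[CH:4]=[CH2:8]>>C[Si](C)(C)[N:1]1[N:5]=[N:9][C@@H:4](C#N)[CH2:8]1`. The step drawn here, read from left to right, is a 1,3-dipolar cycloaddition of an azide to an alkene. Two bonds form, N1-C8 and N9-C4. No bond between the reacting atoms breaks outright. N1-N5 drops to a single bond, and C8-C4 drops to a single bond. N5-N9 is drawn as a double bond on both sides of the arrow, and the drawing alone shows no change in it.

The azide, `C[Si](C)(C)[N:1]=[N+:5]=[N-:9]`, is trimethylsilyl azide. It is a chain of three nitrogen atoms, N1, N5 and N9, with N1 bonded to a silicon atom that carries three methyl groups. N5 bears a formal positive charge and N9 a formal negative charge. The alkene, `[CH2:8]=[CH:4]C#N`, is acrylonitrile. Its double bond joins C4 and C8; C4 carries one hydrogen and the cyano group, and C8 is a methylene end with two hydrogens.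

The product, `C[Si](C)(C)[N:1]1[CH2:8][C@H:4](C#N)[N:9]=[N:5]1`, is a triazoline, a ring of five atoms that runs from N1 through N5, N9, C4 and C8 back to N1. The trimethylsilyl group stays on N1, and the formal charges of N5 and N9 are absent from the drawn product. C4 now holds N9, C8, the cyano group and one hydrogen, and it is drawn as a stereocentre with one configuration. C8 is a methylene group between C4 and N1.

The connectivity as drawn pairs the silyl-bearing nitrogen N1 with the methylene carbon C8, and the terminal nitrogen N9 with the cyano-bearing carbon C4. The substituents at the reacting atoms are few: silicon stands directly on N1, and the nitrile carbon stands directly on C4. N5 and N9 carry no substituent, and C8 carries hydrogens alone. These drawings describe the two ends of the step and say nothing of the path between them. At the saddle point, N1, N5, N9, C4 and C8 form a ring of five atoms.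

How far a bond has come means the share that it has made of its change in Wiberg bond order between the path's two ends; energies are electronic, at B3LYP-D3(BJ)/def2-SVP, in the gas phase, counted from the complex of the two partners. The step has a barrier of 22.7 kcal/mol and a reaction energy of -8.4 kcal/mol. The saddle point has N1-C8 at 1.98 Å (bond order 0.46) and N9-C4 at 2.22 Å (bond order 0.34). The 434 steps of its class, computed alike, have a median of 35% for how far the two forming bonds have come at the saddle point, and eight of ten lie between 26% and 39%; here it is 41% on the mean: this step lies over the upper end of that span. These steps split at their median reaction energy, -21.0 kcal/mol: the more downhill half has its saddle points at a median of 34%, the other half at 37%: in this class the bonds have come less far at the saddle points of the more downhill steps; this step is of the less downhill half. Over 87 classes computed alike the classes' saddle points lie at a median of 27% in the most downhill third of the classes, by their median reaction energies (-107.9 kcal/mol to -31.5 kcal/mol), of 39% in the middle third and of 51% in the third at the uphill end (-9.5 kcal/mol to +39.7 kcal/mol); this step's class, at -21.0 kcal/mol, stands in the middle third; for related steps textbooks know this direction, the more downhill the earlier the saddle point, as the Hammond postulate. In this step's class the bonds have come within 9 points of the class's median in eight of ten or more of the steps: so much to allow for on a next step of the class; less far the more downhill that next step is.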